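`CCOC(=O)C(C)(C)[C:2]1([Cl:7])[N:5]=[N:9]1`

B: How high is the climb in this step, and how does C2 part from its two nitrogens on the way up?

A: Here is the step as drawn: `CCOC(=O)C(C)(C)[C:2]1([Cl:7])[N:5]=[N:9]1>>CCOC(=O)C(C)(C)[C:2][Cl:7].[N:5]#[N:9]`. The step drawn here, read from left to right, is a loss of dinitrogen from a diazirine to a carbene.

B: What has to change in the structure?

A: The reactant carries a three-membered ring with a nitrogen-nitrogen double bond. C2 is its carbon, and it bears Cl7 and a further carbon with two methyl groups and an ethyl ester group. C2-N5 and C2-N9 both break in this step. N5-N9 is drawn double in the ring and triple in the product. C2 keeps only Cl7 and that neighbouring carbon.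

B: Do the two ring bonds stretch alike? What are the distances?

A: The path starts with a C2-N5 distance of 1.44 Å at the reactant end of the path and a C2-N9 distance of 1.45 Å. The saddle point shows 1.78 Å for C2-N5 and 2.09 Å for C2-N9 at the transition state. For what comes next, by bond order is meant the Wiberg bond order in the IAO basis, by charge the IAO charge, at B3LYP-D3(BJ)/def2-SVP.

B: How far has each of the two bonds come there?

A: The saddle point has C2-N5 with a bond order of 0.62 at the transition state and C2-N9 with a bond order of 0.50. C2-N5 has covered 36% of the way to its product bond order, and C2-N9 has covered 49% of the way to its product bond order. The same structure has N5-N9 with a bond order of 2.41 and C2-Cl7 with a bond order of 1.15.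

B: Where does that place the saddle point, and does anything stand between the two ends of the path?

A: The saddle point is central, and the path has a single stage. The two breaking bonds have made 42% of their change in bond order on average at the transition state, with a synchronicity of 0.85 at the transition state.

B: Does electron density gather on C2 along the way?

A: The calculation has a charge of 0.16 e on C2 at the reactant end of the path and a charge of -0.06 e on C2 at the transition state.

B: Now the climb itself. How high is it?

A: Unless something else is named, barriers are counted from the reactant at its lowest located minimum and given in electronic energy, in the gas phase, at ωB97M-V/def2-TZVP//B3LYP-D3(BJ)/def2-SVP. The calculation arrives at a barrier of 37.9 kcal/mol in electronic energy above the reactant at its lowest located minimum at ωB97M-V/def2-TZVP//B3LYP-D3(BJ)/def2-SVP in the gas phase.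

B: Does a continuum of acetonitrile move that?

A: At B3LYP-D3(BJ)/def2-SVP, in electronic energy, the SMD (solvation model based on density) continuum model of acetonitrile in place of the gas phase moves the barrier, counted from the reactant at its lowest located minimum, by 0.6 kcal/mol: the two values count as about the same.

B: And where does the step end, with `CCOC(=O)C(C)(C)[C]Cl` and `N#N` apart?

A: The two products stand at a 10.2 kcal/mol reaction energy in electronic energy between the separate, relaxed molecules of the two sides at ωB97M-V/def2-TZVP//B3LYP-D3(BJ)/def2-SVP in the gas phase.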